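A: First thought on seeing `COc1cccc([C:9](=[CH2:4])[CH2:5][S@+:7](C)[CH2-:3])c1>>COc1cccc([C:9]([CH2:4][CH2:3][S:7]C)=[CH2:5])c1`: a negative carbon sits right beside a positive sulfur, and the sulfur carries an allyl chain that ends in a terminal alkene.

B: What has to change in the drawing?

A: C4-C3 forms and C5-S7 breaks. C4-C9 drops to a single bond and C9-C5 rises to a double bond.

B: And what stays put?

A: The aryl ring stays on C9 on both sides, with its methoxy group meta to C9. Sulfur keeps its methyl group and C3 and loses C5, so the product is a neutral sulfide with C5 as a terminal methylene. The step drawn here, read from left to right, is a [2,3]-sigmatropic rearrangement of an allylic sulfonium or ammonium ylide. At the transition state the reacting atoms form a ring of five atoms: C3, S7, C5, C9 and C4.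

B: What did the forecaster make of the energy on offer?

A: The forecaster reasoned that the separated charges would make the reactant a high-energy species in the gas phase. It expected the neutral sulfide product to offer a large driving force.

B: And the height of the climb?

A: The forecaster argued that the short tether would keep the reacting atoms close. It thought the charge separation would ease steadily along the path. Both features should keep the barrier down.

B: How would the saddle point look from there?

A: The forecaster inferred that so strongly downhill a step should pass through an early transition state. It expected the new C4-C3 bond to be still long there. It expected C5-S7 to be stretched only moderately beyond a normal length.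

B: Now to the calculation. Where does the breaking bond start, and where has it got to at the saddle point?

A: The optimised reactant has a C5-S7 distance of 2.00 Å at the reactant end of the path. The saddle point has a C5-S7 distance of 2.26 Å at the transition state. The forecast of 2.25 Å for C5-S7 was 0.01 Å too short, which counts as a hit.

B: And the forming bond?

A: The optimised saddle point holds a C4-C3 distance of 2.87 Å. The forecast of 2.30 Å for C4-C3 was 0.57 Å too short. At the other end stands a C4-C3 distance of 1.53 Å at the product end of the path.

B: Distances are one measure. How far have the bonds come in electronic terms?

A: The charges are IAO charges and the bond orders are of Wiberg's kind, in the IAO basis, at B3LYP-D3(BJ)/def2-SVP. On that scale the saddle point has C4-C3 with a bond order of 0.19 at the transition state and C5-S7 with a bond order of 0.42. The remaining bonds of the ring carry C9-C5 with a bond order of 1.23, C4-C9 with a bond order of 1.65 and S7-C3 with a bond order of 1.37.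

B: As a share of the whole change?

A: C4-C3 stands at 13% of its change in bond order, and C5-S7 stands at 34% of its change in bond order. C5-S7 is further along than C4-C3 at the transition state. On average the two forming and breaking bonds stand at 24% of their change in bond order at the transition state. The blind forecast that the transition state would be early holds: the saddle point is early.

B: Which charges sit on the ylide pair?

A: C3 carries -0.76 e on C3 at the reactant end of the path and -0.65 e on C3 at the transition state. S7 carries 0.70 e on S7 at the reactant end of the path and 0.58 e on S7 at the transition state.

B: Then the energies. On what footing are they told?

A: Here the level is ωB97M-V/def2-TZVP//B3LYP-D3(BJ)/def2-SVP in the gas phase, energies are told in electronic energy and a barrier is measured from the minimum at the reactant end of the path, save where something else is named. Across the whole step the calculation has a reaction energy that comes to -54.1 kcal/mol between the minima at the two ends of the path, in electronic energy at ωB97M-V/def2-TZVP//B3LYP-D3(BJ)/def2-SVP in the gas phase.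

B: Does a continuum medium move the barrier?

A: Going from the gas phase to the SMD (solvation model based on density) continuum model of acetonitrile at B3LYP-D3(BJ)/def2-SVP, in electronic energy, moves the barrier, counted from the reactant at its lowest located minimum, by 0.5 kcal/mol: the two values count as about the same. Likewise, going from the gas phase to the SMD (solvation model based on density) continuum model of toluene at B3LYP-D3(BJ)/def2-SVP, in electronic energy, moves the barrier, counted from the reactant at its lowest located minimum, by 0.5 kcal/mol: the two values count as about the same.

B: And how high is the barrier across the functionals?

A: On the geometries optimised at B3LYP-D3(BJ)/def2-SVP, the saddle point's and those of the minima on both sides, the barrier in electronic energy above the minimum at the reactant end of the path in the gas phase comes to 1.2 kcal/mol at B3LYP-D3(BJ)/def2-SVP, 4.0 kcal/mol at M06-2X/6-31G(d), 4.6 kcal/mol at ωB97X-D/6-311+G(d,p), 4.1 kcal/mol at ωB97X-D/def2-SVP and 6.0 kcal/mol at ωB97M-V/def2-TZVP. The blind forecast of 13.0 kcal/mol for the barrier in electronic energy above the minimum at the reactant end of the path at ωB97M-V/def2-TZVP//B3LYP-D3(BJ)/def2-SVP in the gas phase was 7.0 kcal/mol too high.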